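`CC[CH:5]=[N+:2]=[N-:8].C[C:6]1=[CH:4]C1`

The diazo carbon C5 of `CC[CH:5]=[N+:2]=[N-:8]` bears an ethyl group and one hydrogen, and it is bonded to the central nitrogen N2, which carries the terminal nitrogen N8. In `C[C:6]1=[CH:4]C1` the double bond joins C6, which bears a methyl group, to C4, which bears one hydrogen, and a methylene group completes the three-membered ring. Two bonds form in every path, one from C5 and one from N8, and each reaches one of the two ring carbons. In all four paths C5-N2 drops to a single bond and C4-C6 drops to a single bond. At the transition state the reacting atoms form a ring of five atoms. The labelled reaction of path 2 runs `CC[CH:5]=[N+:2]=[N-:8].C[C:6]1=[CH:4]C1>>CC[C@@H:5]1[N:2]=[N:8][C@H:4]2C[C@@:6]12C`. Paths 1 and 2 join C5 to C6 and N8 to C4, giving `CC[C@H:5]1[N:2]=[N:8][C@H:4]2C[C@:6]21C` on path 1 and `CC[C@@H:5]1[N:2]=[N:8][C@H:4]2C[C@@:6]12C` on path 2. Paths 3 and 4 join C5 to C4 and N8 to C6, giving `CC[C@@H:5]1[N:2]=[N:8][C@@:6]2(C)C[C@@H:4]12` on path 3 and `CC[C@H:5]1[N:2]=[N:8][C@@:6]2(C)C[C@@H:4]12` on path 4. Within each pair the same bonds form, and the two products differ in configuration at C5.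

The forecaster reasoned that C5 would be the nucleophilic end of the dipole. It reasoned that C5 should prefer the less substituted ring carbon C4 and that the small terminal N8 should take C6. The forecaster argued that bonding C5 to C6 would create a quaternary centre next to the ethyl-bearing carbon. The forecaster thought that electronics and the closeness of the groups would both count against paths 1 and 2. Within each pair the forecaster reasoned that an ethyl group held away from the methylene bridge should lie lower in energy than one over the bridge. The forecaster thought that paths 3 and 2 would have the ethyl group away from the bridge. The forecaster judged that the choice of ring carbon would be the larger effect. The forecaster expected that the barriers would rise from path 3 through path 4 and path 2 to path 1.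

Energies are given in electronic energy at ωB97M-V/def2-TZVP//B3LYP-D3(BJ)/def2-SVP in the gas phase, unless something else is named, and a barrier is counted from the separated molecules. On the order of the four barriers: the blind forecast that the barriers would rise in the order path 3, path 4, path 2 and path 1 stays open: the calculation does not settle it: in rising order of the barrier in electronic energy above the separated molecules at ωB97M-V/def2-TZVP//B3LYP-D3(BJ)/def2-SVP in the gas phase: path 3, 9.4 kcal/mol, and path 4, 9.5 kcal/mol, and path 1, 10.0 kcal/mol, and path 2, 10.2 kcal/mol, about the same. For the pair that joins C5 to C4, the barrier in electronic energy above the separated molecules at ωB97M-V/def2-TZVP//B3LYP-D3(BJ)/def2-SVP in the gas phase of path 4 and that of path 3 lie 0.1 kcal/mol apart, which counts as about the same. Path 3 and path 4 lie too close to name a winner. The whole series spans a range of 0.8 kcal/mol between the lowest and the highest value of the barrier in electronic energy above the separated molecules at ωB97M-V/def2-TZVP//B3LYP-D3(BJ)/def2-SVP in the gas phase in the series.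

The next question is how far the bonding has come at these saddle points. By bond order is meant the Wiberg bond order in the IAO basis, by charge the IAO charge, at B3LYP-D3(BJ)/def2-SVP. The transition state is early in all four paths. For the pair that joins C5 to C4, on average the two forming bonds stand at 23% of their change in bond order at the transition state of path 3, and on average the two forming bonds stand at 23% of their change in bond order at the transition state of path 4. For the pair that joins C5 to C6, on average the two forming bonds stand at 24% of their change in bond order at the transition state of path 2, and on average the two forming bonds stand at 24% of their change in bond order at the transition state of path 1. The two new bonds of each path can also be set against each other in a single measure. Path 3 has a synchronicity of 0.85 at the transition state of path 3, and path 4 has a synchronicity of 0.87 at the transition state of path 4. Path 2 has a synchronicity of 0.90 at the transition state of path 2, and path 1 has a synchronicity of 0.89 at the transition state of path 1.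

The charges on the reacting atoms can be compared for one member of each pair. On path 3 the diazo unit has a charge of -0.14 e on C5 at the transition state of path 3 and a charge of -0.12 e on N8. The ring carbons of path 3 have a charge of -0.19 e on C4 and a charge of -0.01 e on C6. On path 2 the diazo unit has a charge of -0.15 e on C5 at the transition state of path 2 and a charge of -0.10 e on N8. The ring carbons of path 2 have a charge of -0.20 e on C4 and a charge of -0.01 e on C6.

Each of the four products has a five-membered ring fused to a three-membered ring. In rising order of the reaction energy in electronic energy between the separate, relaxed molecules of the two sides at ωB97M-V/def2-TZVP//B3LYP-D3(BJ)/def2-SVP in the gas phase: path 3, -66.9 kcal/mol, and path 4, -65.9 kcal/mol, about the same; path 1, -64.3 kcal/mol, and path 2, -64.3 kcal/mol, about the same. A second set of barriers comes from the method used for the geometries. Path 3 has a barrier of 6.0 kcal/mol in electronic energy above the separated molecules at B3LYP-D3(BJ)/def2-SVP in the gas phase on path 3. Path 4 has a barrier of 6.1 kcal/mol in electronic energy above the separated molecules at B3LYP-D3(BJ)/def2-SVP in the gas phase on path 4. Path 1 has a barrier of 6.7 kcal/mol in electronic energy above the separated molecules at B3LYP-D3(BJ)/def2-SVP in the gas phase on path 1. Path 2 has a barrier of 6.9 kcal/mol in electronic energy above the separated molecules at B3LYP-D3(BJ)/def2-SVP in the gas phase on path 2.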